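I begin at the reactant end of the path, with every bond still as drawn. The reaction is `C[C:8]1=[CH:3][CH2:4][S:9](=O)(=O)[CH2:7][CH:5]=[C:1]1C#N>>C/[C:8]([CH:3]=[CH2:4])=[C:1](\C#N)[CH:5]=[CH2:7].O=[S:9]=O`. As drawn, from left to right, this step is a cheletropic loss of sulfur dioxide from a 2,7-dihydrothiepine 1,1-dioxide to a hexa-1,3,5-triene whose middle double bond is cis along the chain. In the triene that forms, the chain runs cis through the middle double bond, so the two other groups on that bond, one of them a methyl group, stand cis to each other; whether the bond is labelled E or Z depends only on the priority ranks of its groups.

Now I read the structures, atom by atom. The ring has seven members: six carbons and one sulfur. S9 carries two oxygens and sits between two methylene carbons, C4 and C7. C3 is double-bonded to C8. C5 is double-bonded to C1. C8 carries the methyl group, C1 carries the cyano group, and a single bond joins C8 to C1.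

What has to go? Two bonds break: C4-S9 and C7-S9. Sulfur leaves with both of its oxygens as `O=S=O`. Nothing else leaves, and the drawing marks no new link between atoms that stood apart. The six ring carbons remain as one open chain, `C=C/C(C)=C(/C#N)C=C`.

I commit to the bookkeeping for that chain. C4-C3 rises to a double bond. C5-C7 rises to a double bond. C8-C1 rises to a double bond. C3-C8 drops to a single bond, and C1-C5 drops to a single bond. Each methylene carbon that loses sulfur gains a double bond to its neighbour in the chain. That settles the drawn changes.

Now I need a scale for the path. The level is B3LYP-D3(BJ)/def2-SVP in the gas phase and the energies are given in electronic energy, unless something else is named; a barrier is counted from the minimum at the reactant end of the path. Bond orders are Wiberg bond orders in the IAO basis and charges are IAO charges.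

Where does the transition state lie? The transition state lies at 44% of the stretch of the path in which the bonds change.

I look at C4-S9 and C7-S9 at that point. 44% of the way along the stretch of the path in which the bonds change the electronic energy at B3LYP-D3(BJ)/def2-SVP in the gas phase lies 21.3 kcal/mol above the minimum at the reactant end of the path; C4-S9 measures 2.45 Å (bond order 0.23), C7-S9 measures 2.33 Å (0.28).

How high is the climb? The calculation finds a 21.3 kcal/mol barrier at B3LYP-D3(BJ)/def2-SVP in the gas phase, in electronic energy, above the minimum at the reactant end of the path. Beside it stands a 37.7 kcal/mol barrier at ωB97M-V/def2-TZVP//B3LYP-D3(BJ)/def2-SVP in the gas phase, in electronic energy, above the minimum at the reactant end of the path.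

Is this transition state early or late? Early or late is judged here by the bond orders: on average the two breaking bonds have come 65% of their way at the transition state (early under 40%, late over 60%), which makes it late; the place on the way, in per cent of the stretch, is a second measure.

I note the shape of the path as well. Along the path the bonds change in one stage.

How do C4-S9 and C7-S9 stand at the end of the stretch? 100% of the way along the stretch of the path in which the bonds change the electronic energy at B3LYP-D3(BJ)/def2-SVP in the gas phase lies 16.1 kcal/mol above the minimum at the reactant end of the path; C4-S9 measures 2.95 Å (bond order 0.03), C7-S9 measures 2.80 Å (0.06). At 100% of that stretch the path is not yet at its end: the energy there lies 3.6 kcal/mol above the minimum at the product end of the path. For the whole step the calculation gives a reaction energy of 12.5 kcal/mol at B3LYP-D3(BJ)/def2-SVP in the gas phase, in electronic energy, between the minima at the two ends of the path. The def2-SVP basis is too small for the bonds of oxidised sulfur. On the same geometries the more reliable ωB97M-V/def2-TZVP gives this step a reaction energy of +21.6 kcal/mol.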